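On the left of `C1CCC([C:8]([O:3][CH2:7][C:5]#[CH:9])=[CH2:6])C1>>C1CCC([C:8](=[O:3])[CH2:6][CH:9]=[C:5]=[CH2:7])C1`, a cyclopentyl ring sits on C8, one of the six reacting atoms. The step drawn here, read from left to right, is a propargyl Claisen-type [3,3]-sigmatropic rearrangement to an allene. The reactant, `[CH:9]#[C:5][CH2:7][O:3][C:8](=[CH2:6])C1CCCC1`, is an ether with two different carbon arms on O3. One arm is a vinyl unit: O3 is bonded to C8, and C8 carries the cyclopentyl ring and a double bond to the methylene end C6. The other arm is a propargyl unit: O3 is bonded to the methylene carbon C7, C7 is bonded to C5, and C5 is joined by a triple bond to the terminal alkyne carbon C9, which bears one hydrogen. The cyclopentane ring holds five carbons, and none of its bonds changes. The chain has no other substituent: C6, C7 and C9 carry hydrogens alone beside their chain bonds, and C5 carries no hydrogen. Counted along the chain, the reacting atoms are C6, C8, O3, C7, C5 and C9. The bond to be made joins the two ends of that chain, and the bond to be broken lies in its middle. At the saddle point these six atoms form a ring. C6-C9 forms, a new carbon-carbon bond, and O3-C7 breaks. The other four bonds change order: C8-O3 rises to a double bond, C6-C8 drops to a single bond, C7-C5 rises to a double bond, and C5-C9 drops from a triple to a double bond. The product, `[CH2:7]=[C:5]=[CH:9][CH2:6][C:8](=[O:3])C1CCCC1`, is new in two places: a ketone at C8, and an allene over C9, C5 and C7, tied to the ketone through the methylene carbon C6. In this class one molecule passes through the saddle point; level, geometries and harmonic frequencies: B3LYP-D3(BJ)/def2-SVP; an ideal gas, 298.15 K, 1 atm; barriers count from the reactant at its lowest located minimum. A Gibbs free energy of activation adds to the electronic barrier the changes in zero-point energy, thermal enthalpy and, times minus the temperature, entropy. In electronic energy 26.8 kcal/mol, in free energy 25.0 kcal/mol: this reaction's correction comes to -1.8 kcal/mol. In the 177 reactions counted for this class the median correction is -0.6 kcal/mol, four in five from -1.4 kcal/mol to +0.5 kcal/mol; here it lies under that range. Taking 0.6 kcal/mol off the electronic barrier of each of these reactions gave the one in free energy to within 1.1 kcal/mol in at least four cases in five: the margin to keep. 26.8 kcal/mol less 0.6 kcal/mol leaves 26.2 kcal/mol; computed: 25.0 kcal/mol; the gap, 1.2 kcal/mol, lies outside the margin.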